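Question: in `CC(C)(C)C=[C:6]=[O:9].CO[CH:7]=[C:1]=O>>CO[C@@H:7]1/[C:6](=C/C(C)(C)C)[O:9][C:1]1=O`, which bonds have to be made, which lose bond order, and what does each reacting atom carry?

The step drawn here, read from left to right, is a [2+2] cycloaddition of two ketenes to a 4-alkylidene beta-lactone (the diketene type).

Two bonds have to be made, C7-C6 and C1-O9. No bond is cut outright. Two double bonds give up one bond each instead: C7-C1 drops to a single bond, and C6-O9 drops to a single bond.

The molecule that supplies C6 and O9 is `CC(C)(C)C=[C:6]=[O:9]`, a ketene, with three atoms in a chain joined by two double bonds. Its terminal carbon carries one hydrogen and a tert-butyl group. C6 is the carbon between that terminal carbon and O9, so it carries two double bonds and no hydrogen. O9 is the terminal oxygen.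

The molecule that supplies C7 and C1 is `CO[CH:7]=[C:1]=O`, also a ketene. C7 is its terminal carbon and carries one hydrogen and a methoxy group, attached through the methoxy oxygen. C1 is the carbon between C7 and an oxygen atom that has no label, and it carries two double bonds. No formal charge is drawn on any atom of either molecule.

The product `CO[C@H:7]1[C:1](=O)[O:9]/[C:6]1=C\C(C)(C)C` contains a new four-membered ring of C7, C6, O9 and C1, with O9 as its only ring oxygen. C7 is now a stereocentre, bearing its hydrogen and its methoxy group. C6 has kept its double bond to the carbon with the tert-butyl group, and that double bond now lies outside the ring. C1 has kept its double bond to the unlabelled oxygen.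

Counted from the separated molecules; in this class two molecules meet at the saddle point; all at B3LYP-D3(BJ)/def2-SVP in the gas phase, the geometries and harmonic frequencies too.

Zero-point energy is what a molecule's vibrations keep at absolute zero; a barrier takes in its change from starting point to saddle point.

A correction of +1.3 kcal/mol leads from 12.3 kcal/mol in electronic energy to 13.6 kcal/mol with zero-point energy.

Four in five of 272 counted reactions of the class show a correction from +0.8 kcal/mol to +1.9 kcal/mol, median +1.3 kcal/mol.

A margin of 0.6 kcal/mol around the electronic barrier plus 1.3 kcal/mol took in at least four in five of these reactions: keep it for a further reaction.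

12.3 kcal/mol plus 1.3 kcal/mol makes 13.6 kcal/mol; computed: 13.6 kcal/mol; the gap, 0.0 kcal/mol, lies inside the margin.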